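When these two molecules stand at the saddle point, which of the two new bonds has come further? We put the step on the board: `CS(=O)(=O)[N:7]=[N+:5]=[N-:6].CCO[C:8](C)=[CH2:1]>>CCO[C@@:8]1(C)[N:6]=[N:5][N:7](S(C)(=O)=O)[CH2:1]1`. The step drawn here, read from left to right, is a 1,3-dipolar cycloaddition of an azide to an alkene. Partner A is `CS(=O)(=O)[N:7]=[N+:5]=[N-:6]`, which bears N5, N6 and N7, and partner B is `[CH2:1]=[C:8](C)OCC`, which bears C1 and C8.

We begin with what the drawing gives us. On partner A, N7 carries the sulfonyl group, N5 is the middle atom of the nitrogen chain with its formal positive charge, and N6 is the end atom with its formal negative charge. On partner B, C1 is a methylene end, while C8 carries a methyl group and an ethoxy group. Two bonds form, N7-C1 and N6-C8. They close a ring of five atoms: C1, C8, N6, N5 and N7. N7-N5 drops to a single bond, and C1-C8 drops to a single bond.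

We have one end of the alkene with only hydrogens on it and another with two groups. How do the two new bonds compare at the saddle point? The optimised structure has lengths of 2.13 Å for N7-C1 and 2.25 Å for N6-C8 at the transition state. For comparison, we write down the finished ring, with an N7-C1 distance of 1.46 Å at the product end of the path and an N6-C8 distance of 1.50 Å.

To follow the electrons between these atoms, we need a measure of bonding. The charges are IAO charges and the bond orders are of Wiberg's kind, in the IAO basis, at B3LYP-D3(BJ)/def2-SVP. In the calculation, the bond order of N7-C1 at the transition state, 0.34, and that of N6-C8, 0.29, are about the same. Now we ask how far each bond has travelled. N7-C1 has made 35% of its change in bond order at the transition state, and N6-C8 has made 32% of its change in bond order. That settles our opening question: N7-C1 and N6-C8 are about equally far along at the transition state. This is an early transition state, and along the path the bonds change in one stage.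

What about the bonds already present in the partners? The saddle point has an N7-N5 bond order of 1.35 at the transition state, a C1-C8 bond order of 1.47 and an N5-N6 bond order of 2.12.

Which partner gives electrons to the other? Here, partner B has given up 0.17 e of charge at the transition state, and partner A has taken up 0.17 e of charge at the transition state.

Energies come next. Unless something else is named, an energy here is an electronic energy with zero-point energy at ωB97M-V/def2-TZVP on geometries from B3LYP-D3(BJ)/def2-SVP in the gas phase and a barrier is counted from the complex of the two partners. We start with the frontier orbitals, where the gap from the HOMO of partner B to the LUMO of partner A at B3LYP-D3(BJ)/def2-SVP, 3.9 eV, is smaller than the gap from the HOMO of partner A to the LUMO of partner B at B3LYP-D3(BJ)/def2-SVP, 9.1 eV.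

What does it cost to bend each partner into shape? The calculation finds that the electronic distortion energy of partner B at B3LYP-D3(BJ)/def2-SVP in the gas phase, 12.4 kcal/mol, is smaller than that of partner A, 29.3 kcal/mol. Beside this we write an electronic interaction energy of -23.2 kcal/mol between the two distorted partners at the transition state at B3LYP-D3(BJ)/def2-SVP in the gas phase.

How high is the barrier, then? For the whole step, we have a 29.7 kcal/mol barrier in electronic energy with zero-point energy above the complex of the two partners at ωB97M-V/def2-TZVP//B3LYP-D3(BJ)/def2-SVP in the gas phase.

And where does the step end? The computed path closes with a reaction energy that comes to -21.1 kcal/mol in electronic energy with zero-point energy between the minima at the two ends of the path at ωB97M-V/def2-TZVP//B3LYP-D3(BJ)/def2-SVP in the gas phase.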